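A: Which bonds have to be made and broken in `C[C:5]#[N+:8][S-:1].C[C:4](C)=[CH:9]OC(F)(F)F>>C[C:5]1=[N:8][S:1][C@H:9](OC(F)(F)F)[C:4]1(C)C`?

B: Two bonds have to be made, C5-C4 and S1-C9, and the list of bonds to break is empty. The step drawn here, read from left to right, is a 1,3-dipolar cycloaddition of a nitrile sulfide to an alkene. The nitrile sulfide is `C[C:5]#[N+:8][S-:1]`: a methyl group stands on C5, a triple bond joins C5 to N8, and N8 is joined to the terminal S1. As drawn, N8 carries a formal positive charge and S1 a formal negative charge. The alkene is `C[C:4](C)=[CH:9]OC(F)(F)F`, with a double bond between C4 and C9. C4 bears two methyl groups, and C9 bears one hydrogen and the oxygen of a trifluoromethoxy group. The product is `C[C:5]1=[N:8][S:1][C@H:9](OC(F)(F)F)[C:4]1(C)C`, drawn with no formal charges. In it, C5-N8 is a double bond where the nitrile sulfide has a triple bond, and C4-C9 drops to a single bond. The two new bonds close a ring of five atoms: C5, N8, S1, C9 and C4. C9 is a stereocentre in the product, drawn with one configuration. The level is B3LYP-D3(BJ)/def2-SVP throughout, and the kind of energy is electronic; a solvent model enters by single points alone, on the geometries optimised in the gas phase; barriers are heights above the separated molecules. This step's barrier is 9.9 kcal/mol in the gas phase and 11.6 kcal/mol in a conductor-like polarizable continuum model of toluene, a shift of +1.7 kcal/mol with the change of medium. Across the 570 steps counted in this class, this change of medium moves the barrier by +1.4 kcal/mol in the median; +0.9 kcal/mol to +2.3 kcal/mol covers eight of ten steps; this step belongs to those counted and lies within that span. As for a further step of this class, the estimate of the barrier in the conductor-like model of toluene is the value in the gas phase plus 1.4 kcal/mol; the margin that goes with the estimate is 0.9 kcal/mol, the span's greatest distance from the median; the margin speaks of the shift alone and leaves open whether the continuum model is right; more than half of the median shift is margin here (0.9 kcal/mol of 1.4 kcal/mol): the direction carries to a further step, the size much less so. Taking this step as the case, 9.9 kcal/mol plus 1.4 kcal/mol is 11.3 kcal/mol; the barrier computed in the conductor-like model of toluene is 11.6 kcal/mol, a distance of 0.3 kcal/mol, inside the margin; without the 1.4 kcal/mol of the rule the gap is 1.7 kcal/mol.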